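`[BH3-:4][NH3+:8].COc1ccccc1[C:2](C(F)(F)F)=[O:5]`

Notes to self: one step, two partners. Start with the ketone. C2 is the carbonyl carbon, double-bonded to O5. It carries two further groups, a trifluoromethyl group and a benzene ring, and the ring carbon next to the point of attachment bears a methoxy group. Now the other partner. B4 and N8 are bonded to each other. B4 holds three hydrogens, H4 among them, and a formal negative charge. N8 holds three hydrogens, H8 among them, and a formal positive charge.

The reaction as drawn: `[BH3-:4][NH3+:8].COc1ccccc1[C:2](C(F)(F)F)=[O:5]>>[BH2:4][NH2:8].COc1ccccc1[C@@H:2](C(F)(F)F)[OH:5]`.

The step drawn here, read from left to right, is a transfer of two hydrogens from an amine borane to a carbonyl group.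

Reading the two sides against each other, H4 goes from B4 to C2 and H8 goes from N8 to O5. That makes two bonds that form, H4-C2 and H8-O5, and two that break, B4-H4 and H8-N8. C2-O5 drops to a single bond. C2 then holds four different groups: the ring, the trifluoromethyl group, the former H4 and O5. On the other side, B4 and N8 keep two hydrogens each, and both formal charges are gone.

Two conventions for the numbers. Bond orders are Wiberg bond orders in the IAO basis and charges are IAO charges. Barriers are counted from the complex of the two partners; unless something else is named they are given in electronic energy, in the gas phase, at B3LYP-D3(BJ)/def2-SVP.

Now look at H8 and H4, each with its old and its new partner atom: 24% into the stretch of the path in which the bonds change, the electronic energy at B3LYP-D3(BJ)/def2-SVP in the gas phase stands at 5.2 kcal/mol above the complex of the two partners; H8-O5 is 1.67 Å long (bond order 0.11), H4-C2 is 1.79 Å long (0.14), H8-N8 is 1.05 Å long (0.78), B4-H4 is 1.25 Å long (0.79).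

Where does the transition state lie? The transition state comes at 43% of the stretch of the path in which the bonds change. And how far have the four bonds moved by then, in bond order? The four forming and breaking bonds have made 30% of their change in bond order at the transition state, on average: by that measure (under 40% early, over 60% late) it is early; where it lies on the way, in per cent of the stretch, is another measure. How do H8-N8 and B4-H4 compare at that saddle point? At the transition state, H8-N8 is less advanced than B4-H4. And H8-O5 against H8-N8? H8-O5 and H8-N8 are about equally far along at the transition state.

How high is that saddle point? The calculation gives a barrier of 6.1 kcal/mol in electronic energy above the complex of the two partners at B3LYP-D3(BJ)/def2-SVP in the gas phase. Beside it stands a barrier of 8.6 kcal/mol in electronic energy above the complex of the two partners at ωB97M-V/def2-TZVP//B3LYP-D3(BJ)/def2-SVP in the gas phase.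

Do H8-O5 and H8-N8 change together along the path, or one after the other? Along the path H8-O5 and H8-N8 change together. Where does each of the two reach its midpoint? H8-O5 reaches half of its change at 54% of the stretch of the path in which the bonds change, and H8-N8 reaches half of its change at 54% of that stretch. And the bonds at H4, B4-H4 and H4-C2? B4-H4 reaches half of its change at 47% of that stretch, and H4-C2 reaches half of its change at 48% of that stretch. The path has a single stage.

Now O5 with the former H8 and C2 with H4 once more, along with the atoms they came from: 96% into the stretch of the path in which the bonds change, the electronic energy at B3LYP-D3(BJ)/def2-SVP in the gas phase stands at 16.0 kcal/mol below the complex of the two partners; H8-O5 is 0.98 Å long (bond order 0.78), H4-C2 is 1.11 Å long (0.84), H8-N8 is 1.89 Å long (0.08), B4-H4 is 1.83 Å long (0.08).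

At 96% of that stretch the path is not yet at its end: the energy there lies 7.9 kcal/mol above the minimum at the product end of the path. The whole step has a reaction energy in electronic energy between the minima at the two ends of the path at B3LYP-D3(BJ)/def2-SVP in the gas phase that comes to -23.9 kcal/mol.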